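Take this step: `COc1ccc(-c2ccc[c:7]([N:9]=[N+:4]=[N-:8])[n:1]2)cc1>>COc1ccc(-c2ccc[c:7]3[n:9][n:4][n:8][n:1]23)cc1`. The forecaster thought that the azide end N8 would swing round to the ring nitrogen N1 and that the lone pair on N1 would pass into the azide terminus. As drawn, from left to right, this step is an azide-tetrazole ring closure.

Before any energy, read the drawing with me. Three nitrogens make up the azide chain on C7. N9 is bonded to C7, N4 stands in the middle with the formal plus charge, and N8 stands at the end with the formal minus charge. C7 is bonded to N1 in the six-membered ring, and the methoxyphenyl group stands on the other ring carbon next to N1. What must form? N1-N8 is the new bond. The product carries a five-membered ring fused to the six-membered one.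

How high should the climb be? The forecaster reasoned that no bond would be broken outright and that this should keep the barrier down. It reasoned that the methoxyphenyl group should make N1 a somewhat better donor toward N8. That should lower the barrier slightly. A price should be paid on the other side for bending the azide, for disturbing the pyridine ring and for twisting the aryl group out of plane. The forecaster concluded with one number for the barrier from that balance.

What would the saddle point look like? The forecaster reasoned that a bond-forming closure with scant other reorganization should have a central transition state. It guessed a length for N1-N8 to match.

Now you can turn to the calculation, and one convention comes along: what follows is electronic energy at ωB97M-V/def2-TZVP on geometries from B3LYP-D3(BJ)/def2-SVP in the gas phase wherever nothing else is named, with each barrier counted from the reactant at its lowest located minimum. The step has a 19.6 kcal/mol barrier in electronic energy above the reactant at its lowest located minimum at ωB97M-V/def2-TZVP//B3LYP-D3(BJ)/def2-SVP in the gas phase. The blind forecast of 22.0 kcal/mol for the barrier in electronic energy above the reactant at its lowest located minimum at ωB97M-V/def2-TZVP//B3LYP-D3(BJ)/def2-SVP in the gas phase came out 2.4 kcal/mol too high. And the balance between the two sides? The calculation arrives at a -3.4 kcal/mol reaction energy in electronic energy between the separate, relaxed molecules of the two sides at ωB97M-V/def2-TZVP//B3LYP-D3(BJ)/def2-SVP in the gas phase.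

Look next at the saddle point itself, which carries a single imaginary frequency of 277i cm-1. The path runs in one stage. The optimised structure there has N1-N8 measuring 1.98 Å at the transition state. For this distance, the forecast of 2.00 Å for N1-N8 came out 0.02 Å too long, which counts as a hit. The closed ring then has N1-N8 measuring 1.36 Å at the product end of the path.

One note on terms before you go on: charges are IAO charges and bond orders are Wiberg bond orders in the IAO basis, at B3LYP-D3(BJ)/def2-SVP. Take the charges on the two atoms of the new bond. The ring nitrogen carries -0.33 e on N1 at the reactant end of the path and then -0.19 e on N1 at the transition state. The azide end carries -0.14 e on N8 at the reactant end of the path and then -0.09 e on N8 at the transition state.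

How far have the bonds come? At the saddle point you find N1-N8 with a bond order of 0.46, C7-N9 with a bond order of 1.17 and N4-N8 with a bond order of 2.06. N1-N8 has covered 38% of the way to its product bond order. As for the position of the saddle point, the blind forecast that the transition state would be central does not hold: the saddle point is early.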